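What does this one step cost? I write it down as drawn: `c1cc(cc(-n2c3c(cc2)c(N/N=C/c2ccncc2)nc[n:5]3)c1)OC.c1c(F)ccc(c1)[CH2:2][Br:3]>>c1(N/N=C/c2ccncc2)nc[n+:5](c2n(ccc21)-c1cccc(c1)OC)[CH2:2]c1ccc(F)cc1.[Br-:3]`

The change drawn is an SN2 attack on an alkyl halide by the ring nitrogen of a pyridine-type ring.

I read the left side. The substrate has a six-membered ring with two nitrogens, fused to a five-membered ring. N5 is one of those two nitrogens. Its neighbours are a ring carbon with one hydrogen and a fusion carbon. That fusion carbon also carries a ring nitrogen, and the methoxyphenyl group stands on this nitrogen. The substrate offers other nitrogens too, including the one in the pyridine ring at the tip of the side chain. The drawn product puts the new bond on N5. Now the other molecule. C2 carries two hydrogens, Br3 and a ring with fluorine para to C2.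

One bond forms: N5-C2. One bond breaks: C2-Br3. On the right, N5 bears a formal positive charge and Br3 is a bromide ion.

So I have three questions. How long are these two bonds at the transition state? How far has each one changed? Which molecule gives charge to which?

Lengths come next. For the bond that breaks, I note C2-Br3 measuring 1.97 Å in the path's first minimum. I set beside it lengths of 1.96 Å for N5-C2 and 2.64 Å for C2-Br3 in the transition structure. For the new bond, I note N5-C2 measuring 1.49 Å at the path's product end.

Now the bond orders, with one convention: GFN2-xTB provided both the charges and the Wiberg bond orders. I find N5-C2 with a bond order of 0.37 at the saddle and C2-Br3 with a bond order of 0.41.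

Which way does charge go? The substrate has given up charge at the saddle point, and the fluorobenzyl bromide has taken up charge at the transition state.

I come back to the cost. One convention again: the scale is gas-phase electronic energy, from the separate molecules, save where noted.

A neural network potential named OrbMol v2 yielded energies and structures.

For this step, the calculation returns a barrier of 21.8 kcal/mol. The barrier comes from a single initial conformer. The potential stands in for ωB97M-V/def2-TZVPD.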